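The bonds to make in `Br[C:4]([CH:9]=[CH2:2])=[CH2:6].O=[N+]([O-])/[CH:8]=[CH:1]/C(F)(F)F>>O=[N+]([O-])[C@H:8]1[CH2:2][CH:9]=[C:4](Br)[CH2:6][C@@H:1]1C(F)(F)F` are C2-C8 and C6-C1. As drawn, no bond breaks outright. C2-C9, C4-C6 and C8-C1 each drop to a single bond, and C9-C4 rises to a double bond. The nitro group stands on C8, the trifluoromethyl group on C1 and the bromine on C4. In the product, C8, C2, C9, C4, C6 and C1 make a six-membered ring, with its double bond between C9 and C4. As drawn, from left to right, this step is a Diels-Alder reaction.

The saddle point and the minima on both sides were optimised at B3LYP-D3(BJ)/def2-SVP. At that saddle point the reacting atoms form a ring of six atoms, and its shape is endo, with the nitro group as the reference group. Every other level here is a single point on those same structures. Anyone who picks up a barrier from a paper picks it up at some level, and two questions are open for this step. How high is the climb to the saddle point? And how far does the number differ when the level changes and the structures stay as they are?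

Energies are given in electronic energy at B3LYP-D3(BJ)/def2-SVP in the gas phase and a barrier is counted from the separated molecules, unless something else is named. The calculation gives a barrier that comes to 5.0 kcal/mol in electronic energy above the separated molecules at B3LYP-D3(BJ)/def2-SVP in the gas phase. The next single point on those structures carries a barrier that comes to 15.7 kcal/mol in electronic energy above the separated molecules at B3LYP/def2-SVP//B3LYP-D3(BJ)/def2-SVP in the gas phase. Then comes a barrier that comes to 12.7 kcal/mol in electronic energy above the separated molecules at ωB97M-V/def2-TZVP//B3LYP-D3(BJ)/def2-SVP in the gas phase. The remaining single point brings a barrier that comes to 14.2 kcal/mol in electronic energy above the separated molecules at ωB97X-D/def2-TZVP//B3LYP-D3(BJ)/def2-SVP in the gas phase.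

Now the other end of the step, the ring product set against the two starting molecules. The structures of the two sides carry a -55.9 kcal/mol reaction energy in electronic energy between the separate, relaxed molecules of the two sides at B3LYP-D3(BJ)/def2-SVP in the gas phase. Next stands a -46.6 kcal/mol reaction energy in electronic energy between the separate, relaxed molecules of the two sides at B3LYP/def2-SVP//B3LYP-D3(BJ)/def2-SVP in the gas phase. After it comes a -55.2 kcal/mol reaction energy in electronic energy between the separate, relaxed molecules of the two sides at ωB97M-V/def2-TZVP//B3LYP-D3(BJ)/def2-SVP in the gas phase. The remaining entry is a -53.9 kcal/mol reaction energy in electronic energy between the separate, relaxed molecules of the two sides at ωB97X-D/def2-TZVP//B3LYP-D3(BJ)/def2-SVP in the gas phase.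

What is left is the size of each difference in the barrier, taken against the level that found the geometry. What does the dispersion term do to that barrier? At B3LYP-D3(BJ)/def2-SVP, in electronic energy, the D3(BJ) dispersion term lowers the barrier, counted from the separated molecules, by 10.7 kcal/mol. Now the other two levels, in the same order as before. Set against B3LYP-D3(BJ)/def2-SVP, ωB97M-V/def2-TZVP//B3LYP-D3(BJ)/def2-SVP raises the barrier, counted from the separated molecules, by 7.7 kcal/mol; both barriers are in electronic energy in the gas phase. For the remaining level, set against B3LYP-D3(BJ)/def2-SVP, ωB97X-D/def2-TZVP//B3LYP-D3(BJ)/def2-SVP raises the barrier, counted from the separated molecules, by 9.2 kcal/mol; both barriers are in electronic energy in the gas phase.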